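On seeing the step `C/[CH:5]=[CH:1]/[CH2:8][O:3]/[CH:7]=[CH:9]\c1ccc(Br)cc1>>C[C@@H:5]([CH:1]=[CH2:8])[C@@H:9](c1ccc(Br)cc1)[CH:7]=[O:3]`, the forecaster thought of the parent allyl vinyl ether as the reference for the barrier. The step drawn here, read from left to right, is a Claisen-type [3,3]-sigmatropic rearrangement of an allyl vinyl or allyl aryl ether, sulfide or amine.

The chain of the reactant runs from C5, which bears the methyl group, through C1 and C8 to O3, and on through C7 to C9, which bears the para-bromophenyl group. The drawing asks for one new bond, C9-C5, while one bond, O3-C8, is lost. C1-C5 and C9-C7 drop to single bonds, and C8-C1 and C7-O3 rise to double bonds, the latter in the aldehyde group of the product. The transition state in question is a boat: the six ring atoms C5, C1, C8, O3, C7 and C9 lie roughly as in the boat form of cyclohexane, not as in its chair form.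

The forecaster reasoned that the aryl group would stabilise the reactant slightly through conjugation with the vinyl ether double bond, and that it would stabilise the reacting terminus at the transition state to a similar degree. The forecaster concluded that these two effects should roughly cancel. The methyl group on C5 was expected to have little effect. A boat was expected to cost energy against a chair, and that cost should lift the barrier above that of the parent ether. The forecaster reasoned that the oxygen lone pairs and the forming carbonyl would stabilise the fragments, and that breaking of the carbon-oxygen bond should run ahead of formation of the carbon-carbon bond. The transition state as a whole should lie roughly central between reactant and product.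

The calculation locates a saddle point with a single imaginary frequency of 276i cm-1, and the path runs in one stage. Take the new bond to begin with. The path ends with C9-C5 at 1.56 Å at the product end of the path. The saddle point itself has C9-C5 at 2.58 Å at the transition state; the forecast of 2.20 Å for C9-C5 proved 0.38 Å too short. The bond being broken comes next, and the path opens with O3-C8 at 1.43 Å at the reactant end of the path. The optimised saddle point carries O3-C8 at 2.15 Å at the transition state. The forecast of 1.92 Å for O3-C8 proved 0.23 Å too short.

By bond order is meant the Wiberg bond order in the IAO basis, by charge the IAO charge, at B3LYP-D3(BJ)/def2-SVP. The saddle point shows a bond order of 0.22 for C9-C5 at the transition state and a bond order of 0.27 for O3-C8. The three atoms C9, C7 and O3 are joined with a bond order of 1.41 for C9-C7 and a bond order of 1.48 for C7-O3. The three atoms C5, C1 and C8 are joined with a bond order of 1.49 for C1-C5 and a bond order of 1.47 for C8-C1. Measured against the two ends of the path, C9-C5 stands at 23% of its change in bond order, and O3-C8 stands at 71% of its change in bond order. The imaginary mode gives a second view of the same two bonds: of the stretching of the two forming and breaking bonds in the imaginary mode, O3-C8 makes up 65%. For the place of the saddle point on the path, on average the two forming and breaking bonds stand at 47% of their change in bond order at the transition state; the blind forecast that the transition state would be central holds: this is a central transition state.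

The atoms of the breaking bond also carry charges. The pair for the oxygen is -0.33 e on O3 at the reactant end of the path and -0.45 e on O3 at the transition state. The pair for the carbon is -0.04 e on C8 at the reactant end of the path and -0.14 e on C8 at the transition state.

The remaining question is the height of the climb. Unless something else is named, an energy here is a free energy (low modes after Grimme, 1 atm) at ωB97M-V/def2-TZVP on geometries from B3LYP-D3(BJ)/def2-SVP in the gas phase and a barrier is counted from the reactant at its lowest located minimum. The step as a whole carries a -13.8 kcal/mol reaction energy in free energy (low modes after Grimme, 1 atm) between the reactant and the product, each at its lowest located minimum at ωB97M-V/def2-TZVP//B3LYP-D3(BJ)/def2-SVP in the gas phase. Two continuum models give a first look at the medium. Going from the gas phase to the SMD (solvation model based on density) continuum model of toluene at B3LYP-D3(BJ)/def2-SVP, in electronic energy, moves the barrier, counted from the reactant at its lowest located minimum, by 0.6 kcal/mol: the two values count as about the same. Going from the gas phase to the SMD (solvation model based on density) continuum model of acetonitrile at B3LYP-D3(BJ)/def2-SVP, in electronic energy, moves the barrier, counted from the reactant at its lowest located minimum, by 0.5 kcal/mol: the two values count as about the same. The choice of functional and basis set comes next: one set of structures, the saddle point and the minima on both sides as optimised at B3LYP-D3(BJ)/def2-SVP, gives a barrier in free energy (low modes after Grimme, 1 atm) above the reactant at its lowest located minimum in the gas phase of 25.7 kcal/mol at B3LYP-D3(BJ)/def2-SVP, 24.6 kcal/mol at B3LYP-D3(BJ)/def2-TZVP, 34.7 kcal/mol at M06-2X/def2-TZVP, 32.6 kcal/mol at ωB97X-D/def2-TZVP and 33.3 kcal/mol at ωB97M-V/def2-TZVP. The blind forecast of 32.0 kcal/mol for the barrier in free energy (low modes after Grimme, 1 atm) above the reactant at its lowest located minimum at ωB97M-V/def2-TZVP//B3LYP-D3(BJ)/def2-SVP in the gas phase proved 1.3 kcal/mol too low, which counts as a hit.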